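`CO[C:4](=[CH2:2])[N-:6][N+:7]#[C:5]C`

Take C5-C2, C4-C2, N6-C4 and C5-N7 in `CO[C:4](=[CH2:2])[N-:6][N+:7]#[C:5]C>>CO[C:4]1=[N:6][N:7]=[C:5](C)[CH2:2]1`: these are the bonds to be made or rewritten. The reactant is an open chain of five heavy atoms with a methylene carbon, C2, at one end. C2 is double-bonded to C4, and C4 is singly bonded to N6, which carries the negative charge. N6 is joined to N7, which carries the positive charge, and N7 is triple-bonded to C5, the other end of the chain. C4 bears a methoxy group and C5 bears a methyl group. The two chain ends meet: C5-C2 forms, the one new bond of the step, and no bond is drawn as breaking. C4-C2 drops to a single bond, N6-C4 rises to a double bond, and C5-N7 drops to a double bond. The product is a neutral five-membered ring. In it, C2 is a ring methylene between C4 and C5.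

Of this reaction's class 36 reactions are computed by us and summarised on a card (the numbers of one class's reactions, counted together); each is, as drawn, a 1,5-electrocyclisation of an N-vinyl nitrile imine; all of them start from an N-vinyl nitrile imine with methyl on the nitrile carbon and a group on the vinyl carbon that bears nitrogen. All energies here are electronic, at ωB97M-V/def2-TZVP//B3LYP-D3(BJ)/def2-SVP in the gas phase, and a barrier is measured from the minimum at the reactant end of the path. 14.4 kcal/mol is the card's median barrier, and 12.4 kcal/mol to 15.4 kcal/mol holds eight of ten of its barriers. How far the median of the others carries as an estimate, the members show: left out in turn and given it, they are missed by 0.9 kcal/mol on the mean; for 86% of them it lies within two kcal/mol. The other members' median gives this reaction 14.4 kcal/mol. Computed for this reaction itself, the barrier is 11.7 kcal/mol. Against the card's middle eight tenths this barrier lies under the span's lower end. At 2.7 kcal/mol too high, the estimate's miss is larger than the card's mean error of 0.9 kcal/mol. At the saddle point, the card has C5-C2 between 2.40 Å and 2.48 Å in eight of ten reactions and estimates 2.41 Å; calculated: 2.49 Å.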